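`C1CC[S:1]C1.C1CC1[C:7](=[O:4])[O:9][OH:8]`

What sits around the reacting atoms? The first molecule is a saturated five-membered ring with one sulfur atom. That sulfur, S1, carries two methylene groups. In the second molecule, C7 carries a cyclopropyl group and a doubly bound O4, and it is joined through O9 to O8, which bears H8. The reaction as drawn is `C1CC[S:1]C1.C1CC1[C:7](=[O:4])[O:9][OH:8]>>C1CC[S:1](=[O:8])C1.C1CC1[C:7]([OH:4])=[O:9]`. The step drawn here, read from left to right, is an oxidation of a sulfide or thiophene at sulfur by a peracid.

Which bonds must change? S1-O8 forms and O8-O9 breaks. O8-H8 breaks and H8-O4 forms. O9-C7 rises to a double bond and C7-O4 drops to a single bond.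

How high should the barrier be? The forecaster pictured all these changes in one motion. The forecaster reasoned that the sulfur would be a soft, electron-rich attacker on the peroxide oxygen. It thought the cyclopropyl group would make that oxygen somewhat less electrophilic. The forecaster concluded that the barrier should lie near the middle of the range for this kind of step. The forecaster also expected a strongly negative reaction energy. It reasoned that a strong sulfur-oxygen bond would replace a weak oxygen-oxygen bond.

Before any number, one convention: barriers are counted from the separated molecules; unless something else is named they are given in electronic energy, in the gas phase, at ωB97M-V/def2-TZVP//B3LYP-D3(BJ)/def2-SVP. The calculation then arrives at a barrier in electronic energy above the separated molecules at ωB97M-V/def2-TZVP//B3LYP-D3(BJ)/def2-SVP in the gas phase that comes to 14.4 kcal/mol. The blind forecast of 14.0 kcal/mol for the barrier in electronic energy above the separated molecules at ωB97M-V/def2-TZVP//B3LYP-D3(BJ)/def2-SVP in the gas phase was 0.4 kcal/mol too low, which counts as a hit.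

What does the kind of energy do to this figure? With the zero-point term, the saddle point stands at a barrier in electronic energy with zero-point energy above the separated molecules at ωB97M-V/def2-TZVP//B3LYP-D3(BJ)/def2-SVP in the gas phase that comes to 14.4 kcal/mol. The enthalpy of activation is the heat taken up at constant pressure in passing from the starting molecules to the saddle point. Enthalpy brings a barrier in enthalpy above the separated molecules at ωB97M-V/def2-TZVP//B3LYP-D3(BJ)/def2-SVP in the gas phase that comes to 14.4 kcal/mol. Free energy brings a barrier in free energy (harmonic, 1 atm) above the separated molecules at ωB97M-V/def2-TZVP//B3LYP-D3(BJ)/def2-SVP in the gas phase that comes to 25.3 kcal/mol. Going from electronic energy to free energy (harmonic, 1 atm) at B3LYP-D3(BJ)/def2-SVP in the gas phase raises the barrier, counted from the separated molecules, by 10.9 kcal/mol.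

How much hangs on the low modes and the standard state? Grimme's treatment of the low modes gives a barrier in free energy (low modes after Grimme, 1 atm) above the separated molecules at ωB97M-V/def2-TZVP//B3LYP-D3(BJ)/def2-SVP in the gas phase that comes to 26.7 kcal/mol. Changing the standard state in the harmonic treatment gives a barrier in free energy (harmonic, 1 M) above the separated molecules at ωB97M-V/def2-TZVP//B3LYP-D3(BJ)/def2-SVP in the gas phase that comes to 23.4 kcal/mol. The same change with Grimme's low modes gives a barrier in free energy (low modes after Grimme, 1 M) above the separated molecules at ωB97M-V/def2-TZVP//B3LYP-D3(BJ)/def2-SVP in the gas phase that comes to 24.8 kcal/mol.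

From where is the climb counted? The complex of the two partners offers a second starting point. From that complex, the calculation has a barrier in electronic energy above the complex of the two partners at ωB97M-V/def2-TZVP//B3LYP-D3(BJ)/def2-SVP in the gas phase that comes to 20.4 kcal/mol. The same zero in free energy, with Grimme's low modes, yields a barrier in free energy (low modes after Grimme, 1 M) above the complex of the two partners at ωB97M-V/def2-TZVP//B3LYP-D3(BJ)/def2-SVP in the gas phase that comes to 20.2 kcal/mol.

Where does the step lead?

The step has a reaction energy of -51.0 kcal/mol in electronic energy between the minima at the two ends of the path at ωB97M-V/def2-TZVP//B3LYP-D3(BJ)/def2-SVP in the gas phase. The same path shows a reaction energy of -40.1 kcal/mol in electronic energy between the minima at the two ends of the path at B3LYP-D3(BJ)/def2-SVP in the gas phase. The two sides show a reaction energy of -43.5 kcal/mol in electronic energy between the separate, relaxed molecules of the two sides at ωB97M-V/def2-TZVP//B3LYP-D3(BJ)/def2-SVP in the gas phase. The blind forecast of -58.0 kcal/mol for the reaction energy in electronic energy between the separate, relaxed molecules of the two sides at ωB97M-V/def2-TZVP//B3LYP-D3(BJ)/def2-SVP in the gas phase was 14.5 kcal/mol too low.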